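`CCC[C:8]([CH:9]=[CH2:7])=[CH2:1].N#C[C:2]#[CH:4]>>CCC[C:8]1=[CH:9][CH2:7][C:2](C#N)=[CH:4][CH2:1]1`

`C[C:8]([CH:9]=[CH2:7])=[CH2:1].N#C[C:2]#[CH:4]>>C[C:8]1=[CH:9][CH2:7][C:2](C#N)=[CH:4][CH2:1]1`

Read from left to right, both reactions drawn here are of one class: each is a Diels-Alder reaction with an alkyne as the dienophile.

The single change between the two structures is the group on C8: a propyl group in the propyl member, a methyl group in the methyl member. Everything else in the drawings is the same, and this account covers both reactions. The diene is a four-carbon chain running C1, C8, C9, C7, drawn with double bonds at C8-C1 and C7-C9 and a single bond at C9-C8. The alkyne has its triple bond at C2-C4, with a cyano group on C2 and a hydrogen on C4. Two bonds form: C7-C2 and C1-C4. No bond breaks as drawn. C8-C1 and C7-C9 each drop to a single bond, C9-C8 rises to a double bond, and C2-C4 is a double bond in the product. The varied group sits on C8, an inner carbon of the diene. C8 forms no new bond of its own, but it is directly bonded to C1, which forms C1-C4. Each product is a six-membered ring of C8, C9, C7, C2, C4 and C1, with double bonds at C9-C8 and C2-C4 and methylene carbons at C7 and C1. The cyano group on C2 stands opposite C8 across the ring, and C8 still carries the propyl or methyl group.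

Both members' barriers are counted from the separated molecules; electronic energy and the level B3LYP-D3(BJ)/def2-SVP apply to every barrier here; which barrier is the lower is said only for gaps over 1.0 kcal/mol; the geometries come from the gas phase for both media.

In the gas phase one finds a barrier of 12.2 kcal/mol for the propyl member and of 13.3 kcal/mol for the methyl member; between the two lies a gap of 1.1 kcal/mol, the propyl member being the lower.

For the propyl member the barrier in a conductor-like polarizable continuum model of toluene is 11.7 kcal/mol, for the methyl member it is 12.8 kcal/mol; the propyl member's is the lower by 1.1 kcal/mol.

Set against the gas phase, the conductor-like model of toluene moves the propyl member's barrier by -0.5 kcal/mol and the methyl member's by -0.5 kcal/mol; the gap, the methyl member's barrier less the propyl member's, stays at +1.1 kcal/mol: unchanged to the tenth.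

Taking the counted pairs of the class together, 210 pairs of 233 reactions, barriers move by 0.3 kcal/mol in the median, gaps by 0.2 kcal/mol, each taken without its sign; in eight of ten pairs the gap moves by 0.5 kcal/mol at most; taken over the 135 pairs whose gap is called in the gas phase: the same order in the conductor-like model of toluene in 126, the other order in none, too close to call in 9; the class's count takes in this pair too.

Where a further pair of the class comes in, the estimate of the gap in the conductor-like model of toluene is the gap in the gas phase, to within 0.5 kcal/mol in eight cases of ten; the barriers themselves move somewhat further: 0.3 kcal/mol in the median against 0.2 kcal/mol, less than twice as far; these numbers are on the change of medium alone, not on how true the continuum model is.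

Worked on this pair: a move of 0.0 kcal/mol, within the allowance of 0.5 kcal/mol; the order of the two holds, with the propyl member the lower in the gas phase as in the conductor-like model of toluene.

How often such an estimate holds was counted on some computed cases of the class; for further cases it may hold less often.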